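What can be read off the drawings alone? The first partner, `N/[CH:7]=[N:5]\O`, has a carbon, C7, that bears an amino group and is drawn doubly bonded to N5, and N5 carries a hydroxy group. The second partner, `C=[CH:9][NH2:8]`, has an amino nitrogen, N8, attached to C9, one end of a vinyl group. In the product, `C=[CH:9][N:5](O)[CH:7](N)[NH2:8]`, N8 has moved. C7-N8 forms, N5-C9 forms, and N8-C9 breaks. C7-N5 drops to a single bond. The four reacting atoms, C7, N5, C9 and N8, form a ring of four atoms at the transition state.

What would somebody who sees only these drawings say? The forecaster reasoned that a four-centre exchange of this kind has no easy orbital route, and it expected a costly climb with uneven bond changes. The forecaster thought that N8 should reach for C7 at the outset, so that N5 would then turn toward C9. It reasoned that C9 would accept N5 only while N8 was still attached, so that N5-C9 should change before N8-C9. From this the forecaster pictured a path in two stages, a tethering and then a displacement at C9. It also expected a late transition state. The forecaster judged that the amino and hydroxy groups would soften the cost somewhat, and it guessed a barrier on those grounds.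

Before any of this can be tested, two conventions have to be known. On energies: unless something else is named, an energy here is an electronic energy at B3LYP-D3(BJ)/def2-SVP in the gas phase, and a barrier is counted from the complex of the two partners. On the bonds: by bond order is meant the Wiberg bond order in the IAO basis.

Where do the atoms stand at the start of the stretch that matters? 1% into the stretch of the path in which the bonds change, the electronic energy at B3LYP-D3(BJ)/def2-SVP in the gas phase stands at 29.0 kcal/mol above the complex of the two partners; C7-N8 is 2.26 Å long (bond order 0.06), N5-C9 is 2.38 Å long (0.05), N8-C9 is 1.40 Å long (1.12).

What needs to be known next is where each bond reaches its midpoint. For the link between the two partners, C7-N8 is half changed at 30% of the stretch of the path in which the bonds change. At the vinyl carbon, N5-C9 is half changed at 44% of that stretch, and for the bond that must go, N8-C9 is half changed at 64% of that stretch. As to the sequence at C9, the blind forecast that N5-C9 would change before N8-C9 along the path holds: along the path N5-C9 changes before N8-C9.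

Where on this stretch is the top of the path? In the calculation the transition state comes at 42% of the stretch of the path in which the bonds change. Regarding its position: the blind forecast that the transition state would be late does not hold: judged by how far the bond changes have come, the transition state is central.

How high is that top? The optimised saddle point corresponds to a barrier of 67.1 kcal/mol in electronic energy above the complex of the two partners at B3LYP-D3(BJ)/def2-SVP in the gas phase. A single-point check on the same geometry yields a barrier of 66.0 kcal/mol in electronic energy above the complex of the two partners at ωB97M-V/def2-TZVP//B3LYP-D3(BJ)/def2-SVP in the gas phase. The blind forecast of 40.0 kcal/mol for the barrier in electronic energy above the complex of the two partners at B3LYP-D3(BJ)/def2-SVP in the gas phase lies 27.1 kcal/mol under the calculated value.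

Does the path have separate parts? On the profile's form, the blind forecast that the path would run in two stages does not hold: the path has a single stage.

What remains to look at is the old bond from N8 to the vinyl carbon, on the product side of the top. 75% into the stretch of the path in which the bonds change, the electronic energy at B3LYP-D3(BJ)/def2-SVP in the gas phase stands at 53.0 kcal/mol above the complex of the two partners; C7-N8 is 1.50 Å long (bond order 0.93), N5-C9 is 1.50 Å long (0.94), N8-C9 is 1.89 Å long (0.34).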